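A: Here is the whole step: `O=C(NC[C@@H]1CCCNC1)c1ccccc1-c1n[c:2]([I:4])cs1.[Cu:1]<-1(<-[n]2ccccc2-c2cccc[n]21)[O:3]C>>[Cu:1]<-1([I:4])([c:2]2csc(n2)-c2ccccc2C(NC[C@H]2CNCCC2)=O)(<-[n]2ccccc2-c2cccc[n]12)[O:3]C`. In the drawing Cu1-C2 and Cu1-I4 form, and C2-I4 breaks.

B: Then C2 and I4 part company. What carries them?

A: C2 belongs to a thiazole ring and sits beside the ring nitrogen, with I4 as its substituent. The thiazole also carries a benzene ring, and that ring bears an amide ending in a piperidine group. The step is an oxidative addition of an aryl halide to a neutral copper complex.

B: What sits on the metal?

A: At the start Cu1 holds bipyridine and methoxide. Both bipyridine nitrogens lend electrons to Cu1, and O3 is the methoxide oxygen. In the drawn end, Cu1 also carries C2 and I4. Behind geometries and energies stands a neural network potential named OrbMol v2.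

B: Do the drawn partners begin apart or together?

A: At the start the two molecules make up one complex.

B: Does the iodine touch the metal yet?

A: The aryl halide is not yet bound to Cu1 at the start, and its approach is part of the climb.

B: How far does the old bond stretch along the path?

A: In the first minimum C2-I4 is 2.08 Å, at the saddle point 2.34 Å, in the second minimum 3.12 Å.

B: And the new bonds?

A: Cu1-C2 is 2.05 Å in the transition state and 1.88 Å in the second minimum. At the transition state Cu1-I4 is 2.64 Å, in the second minimum 2.51 Å.

B: What happens to the angles at the metal?

A: The angle C2-Cu1-I4 runs from 58° at the transition state to 89° in the second minimum. The angle O3-Cu1-C2 goes from 102° at the saddle point to 88° in the second minimum.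

B: Does the methoxide stay on Cu1?

A: At the transition state Cu1-O3 is 1.91 Å, in the second minimum 1.83 Å. OrbMol v2 imitates ωB97M-V/def2-TZVPD; a small network trained at this level on similar steps corrected the electronic energies.

B: Which spin state was used?

A: All three points were computed with paired spins, as a singlet.

B: And the energies?

A: Numbers mean gas-phase electronic energy, measured from the starting form. The path crosses a 20.8 kcal/mol barrier. The start is one located arrangement of the partners, in one conformer, which need not be the lowest.

B: Where does the step finish on that scale?

A: The step ends 10.3 kcal/mol above its start. At the end of this step one nitrogen of the chelating ligand is held only loosely by copper.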